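In the reaction `C[B:9](C)[CH2:2]/[CH:1]=[CH:8]\C(F)(F)F>>C[B:9](C)[C@@H:8](C(F)(F)F)[CH:1]=[CH2:2]` one bond has to be made, B9-C8, and one has to be broken, B9-C2. The boron atom B9 carries two methyl groups and stands on the methylene carbon C2 of a three-carbon chain. C2 is joined to C1, and C1 is joined by a double bond to C8, which bears the trifluoromethyl group and one hydrogen. The methylene carbon and the trifluoromethyl group stand cis across that double bond. Reading along the chain, B9 has to leave one end and arrive at the other, and the two carbon-carbon bonds of the chain have to answer to this. C2-C1 rises to a double bond, and C1-C8 drops to a single bond. No hydrogen changes its place: C2 keeps two, and C1 and C8 keep one each. In the product C2 is a terminal methylene group, and C2 and C1 make up a vinyl group on C8. C8 then carries four different groups, namely hydrogen, boron, trifluoromethyl and vinyl, and is drawn as a stereocentre of one configuration. Boron has three carbon neighbours on either side of the arrow, neither side bears a formal charge, and reactant and product are isomers. How high is the barrier to this shift of boron along the chain?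

Energies are electronic, at B3LYP-D3(BJ)/def2-SVP; the barrier is counted from the minimum at the reactant end of the path; each number in a solvent rests on single points at the gas-phase geometries and is set against the gas phase; 0.5 kcal/mol or less counts as about the same. The path joins the isomer with boron on C2 to the isomer with boron on C8. The calculation finds a barrier of 18.2 kcal/mol in the gas phase. The trifluoromethyl group stays on C8 from one end of the path to the other. In the conductor-like model acetonitrile lowers the barrier by 0.4 kcal/mol and toluene lowers it by 0.2 kcal/mol: both count as about the same as in the gas phase. In SMD acetonitrile lowers the barrier by 0.3 kcal/mol and toluene leaves it unchanged to the tenth of a kcal/mol: both count as about the same as in the gas phase. The two methyl groups stay on B9 throughout the step. For each solvent the two continuum models, the conductor-like one and SMD, give barriers within 0.5 kcal/mol of each other. The charges are IAO charges. The labelled atoms are the boron atom B9 and the three chain carbons C2, C1 and C8: B9-C8 forms, B9-C2 breaks, C2-C1 rises to a double bond and C1-C8 drops to a single bond. At the transition state the labelled atoms bear 0.28 e less charge, signs aside, than at the reactant end of the path. Of every 100 steps computed alike whose labelled atoms bear over 0.10 e less charge, signs aside, at the transition state, acetonitrile in the conductor-like model lowers the barrier in 31, leaves it about the same in 35 and raises it in 34: this step is one of the 35 with about the same barrier; in SMD acetonitrile leaves this step's barrier about the same.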